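`[Rh+2:2]<-1<-2<-3<-4(<-[cH]5[cH]1[cH]4[cH]3[cH-]25)([O:3]C(=[O:5])C)<-[n:1]1c(OC)c(c(cc1-c1scc[cH:4]1)-c1c(Cl)cc(cc1)Cl)C#N`

Both sides of the step keep N1 of the pyridine ring on the metal Rh2, and the thiophene ring stays attached to that pyridine ring, with the cyano, methoxy and dichlorophenyl groups in their places. The step is drawn as `[Rh+2:2]<-1<-2<-3<-4(<-[cH]5[cH]1[cH]4[cH]3[cH-]25)([O:3]C(=[O:5])C)<-[n:1]1c(OC)c(c(cc1-c1scc[cH:4]1)-c1c(Cl)cc(cc1)Cl)C#N>>[Rh+2:2]<-1<-2<-3<-4<-5(<-[O:3]=C([OH:5])C)([c:4]6ccsc6-c6[n:1]1c(c(C#N)c(-c1c(Cl)cc(cc1)Cl)c6)OC)<-[cH]1[cH]5[cH-]4[cH]2[cH]31`. As drawn, the step is a metalation of an aromatic carbon by rhodium, with the proton passed to a bound carboxylate. Arrows in the drawing mark ligand atoms that lend electrons to the metal, and arrows from neighbouring carbons stand together for one side-on hold. The structures and energies were computed with the neural network potential OrbMol v2.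

What sits on the metal before the step? At the start Rh2 holds cyclopentadienyl and acetate, beside the pyridine nitrogen N1. In that acetate, O3 is the oxygen on the metal and O5 is its free partner on the same carbon. Which atoms move? By the drawing, Rh2-C4 and H4-O5 form, and C4-H4 breaks. C4 is the thiophene carbon next to the ring carbon that carries the pyridine, and H4 is its hydrogen. On the right of the drawing, Rh2, C4, N1 and the carbons joining the thiophene and pyridine rings make up a new chelate ring, while acetic acid stays on the metal through O3, with the former H4 now on O5.

What does the drawing leave open about the metal and C4? At the start C4 is within reach of Rh2, a contact that is not drawn. What charge does the whole assembly carry? The whole is a cation with one charge, taken without a counterion.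

How does the shape run through the step? Rh2-C4 is 2.49 Å at the outset, 2.20 Å at the top and 2.02 Å at the finish. At the outset C4-H4 is 1.08 Å, at the top 1.28 Å, and H4-O5 is 1.38 Å at the top and 0.98 Å at the finish. Rh2-O3 goes from 2.03 Å through 2.07 Å at the top to 2.14 Å. What does the transfer look like at its midpoint? The angle C4-H4-O5 is 169° at the top, and the angle O3-Rh2-C4 is 99° at the top. How does the new chelate ring sit on the metal? The angle N1-Rh2-C4 is 78° at the top and 79° at the finish.

OrbMol v2 approximates ωB97M-V/def2-TZVPD, and a small network trained at that level on similar steps corrected the electronic energies. The electronic energies hold no zero-point energy, while a hydrogen moves in this step. Values are gas-phase electronic energy, counted from the first minimum. The step crosses a 7.7 kcal/mol barrier. The barrier rests on a single initial conformer. The end lies 12.4 kcal/mol below the start, which leaves a return barrier of 20.1 kcal/mol. What precedes this step on the path? Opening the carboxylate chelate comes before this step and is not in the barrier.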